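How high is the barrier of this step, `C[c:3]1[cH:8][cH:1]c(=O)o[cH:2]1.CN(C)C(=O)[C:5]#[CH:7]>>CN(C)C(=O)[C:5]1=[CH:7][C@H:2]2OC(=O)[C@@H:1]1[CH:8]=[C:3]2C`, and what do I allow for on the next step of its kind?

Start with the groups as they are drawn. The pyrone `C[c:3]1[cH:8][cH:1]c(=O)o[cH:2]1` is a six-membered ring that holds one oxygen atom and one carbonyl group, with the carbonyl carbon bonded to that ring oxygen. C1 carries a hydrogen and stands next to the carbonyl carbon. C2 carries a hydrogen and stands next to the ring oxygen. C3, bonded to C2, carries the methyl group, and C8, between C3 and C1, carries a hydrogen. In the alkyne `CN(C)C(=O)[C:5]#[CH:7]`, C5 carries the dimethylamide group, bonded through its carbonyl carbon, and C7 is the terminal carbon with one hydrogen.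

As drawn, from left to right, this step is a Diels-Alder reaction of a 2-pyrone with an alkyne.

Two bonds form, C1-C5 and C2-C7, and both join the pyrone ring to the alkyne. The alkyne carbon with the dimethylamide group thus goes to the ring carbon beside the carbonyl group, and the terminal alkyne carbon goes to the ring carbon beside the ring oxygen. Take the pyrone with its double bonds drawn between C1 and C8 and between C3 and C2. C1-C8 drops to a single bond, C3-C2 drops to a single bond, and C8-C3 rises to a double bond. C5-C7, a triple bond in the alkyne, is a double bond in the product.

New in the product `C[C:3]1=[CH:8][C@H:1]2C(=O)O[C@@H:2]1[CH:7]=[C:5]2C(=O)N(C)C` is a six-membered carbon ring of C1, C5, C7, C2, C3 and C8, and the carbonyl group and ring oxygen now form a bridge between C1 and C2.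

Barriers from the separated molecules, in electronic energy, in the gas phase, on geometries optimised at B3LYP-D3(BJ)/def2-SVP.

+4.5 kcal/mol: by so much this step's barrier moves from B3LYP-D3(BJ)/def2-SVP, 13.3 kcal/mol, to ωB97M-V/def2-TZVP, 17.8 kcal/mol.

Its class, 77 steps computed alike, has a median of +4.7 kcal/mol for that change, with eight of ten from +4.0 kcal/mol to +8.1 kcal/mol: this step lies inside that span.

For a next step of this class computed alike: add the class's median to the barrier at B3LYP-D3(BJ)/def2-SVP and allow for 3.4 kcal/mol: in eight of ten or more of these steps the sum lay that near the barrier at ωB97M-V/def2-TZVP.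

On this step itself 13.3 kcal/mol with the median added gives 18.0 kcal/mol, 0.2 kcal/mol from the 17.8 kcal/mol at ωB97M-V/def2-TZVP: within that allowance; taken as it is, the barrier at B3LYP-D3(BJ)/def2-SVP misses that at ωB97M-V/def2-TZVP by 4.5 kcal/mol; this step is itself among the 77 steps counted.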